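`C[C:9](=[CH2:5])[C:7](F)=[CH2:6].C[CH:8]=[O:2]>>C[C:9]1=[C:7](F)[CH2:6][O:2][C@H:8](C)[CH2:5]1`

`C[C:9](=[CH2:5])[C:7](F)=[CH2:6].C1CC1[CH:8]=[O:2]>>C[C:9]1=[C:7](F)[CH2:6][O:2][C@@H:8](C2CC2)[CH2:5]1`

The two reactions drawn here belong to one class: read from left to right, each is a hetero-Diels-Alder reaction of a diene with a heterodienophile.

Both the methyl member and the cyclopropyl member start from one diene, a chain of four carbons in the sequence C5, C9, C7, C6, with double bonds C5-C9 and C7-C6; C9 bears a methyl group and C7 a fluorine atom. The partner in each is an aldehyde, whose carbonyl carbon C8 is double-bonded to O2 and carries one hydrogen. In both reactions two new bonds form: C5-C8 joins one methylene end of the diene to the carbonyl carbon, and C6-O2 joins the other methylene end to the carbonyl oxygen. No bond breaks outright in the drawing. C8-O2 drops to a single bond, as do C5-C9 and C7-C6, and C9-C7 rises to a double bond. The one group that is changed stands on C8: the methyl member has a methyl group there, which makes its aldehyde acetaldehyde, and the cyclopropyl member has a three-membered carbon ring, attached through one of its carbons. This group sits directly on an atom that gains a bond. Each product is a six-membered ring running C5, C9, C7, C6, O2, C8, with one oxygen atom in it.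

Electronic energy and the gas phase hold for every barrier here; each structure is the one optimised at B3LYP-D3(BJ)/def2-SVP, whatever the level of its energy; two barriers that lie 1.0 kcal/mol or less apart count as too close to call; the two barriers have one kind of zero: the separated molecules.

The barriers at B3LYP-D3(BJ)/def2-SVP are 23.1 kcal/mol for the methyl member and 25.4 kcal/mol for the cyclopropyl member; the gap is 2.3 kcal/mol, and the lower barrier is the methyl member's.

At B3LYP-D3(BJ)/def2-TZVP the calculation gives 26.6 kcal/mol for the methyl member and 28.7 kcal/mol for the cyclopropyl member: the two lie 2.1 kcal/mol apart, and the methyl member has the lower barrier.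

The barriers move by +3.5 kcal/mol for the methyl member and by +3.3 kcal/mol for the cyclopropyl member between B3LYP-D3(BJ)/def2-SVP and B3LYP-D3(BJ)/def2-TZVP; with its sign, as the cyclopropyl member's barrier less the methyl member's, the gap reads +2.3 kcal/mol and then +2.1 kcal/mol: a move of 0.2 kcal/mol.

Across 509 counted pairs of 516 reactions in this class, barriers move by 3.8 kcal/mol in the median, gaps by 0.3 kcal/mol, each taken without its sign; in eight of ten pairs the gap moves by 0.9 kcal/mol at most; the order that is called at B3LYP-D3(BJ)/def2-SVP, in 357 pairs, stands at B3LYP-D3(BJ)/def2-TZVP in 334, is turned round in 1 and is too close to call in 22; the count holds this pair too.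

As for a further pair of this class, the estimate of the gap at B3LYP-D3(BJ)/def2-TZVP is the gap at B3LYP-D3(BJ)/def2-SVP, to within 0.9 kcal/mol in eight cases of ten; against a gap's 0.3 kcal/mol, a barrier's own median move is 3.8 kcal/mol: twice as much or more; these numbers leave aside how near either level comes to the truth.

For this pair the gap's move is 0.2 kcal/mol: within the 0.9 kcal/mol of eight in ten; the pair's order holds: the methyl member has the lower barrier at B3LYP-D3(BJ)/def2-SVP and at B3LYP-D3(BJ)/def2-TZVP.

How often such an estimate holds was counted on some computed cases of the class; for further cases it may hold less often.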